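`C(=O)(Nc1c[c:2]([NH:8][C:4]([c:7]2ccc(Cl)c[n:1]2)=[O:6])[c:3](Cl)cc1)c1c(cc(cc1)S(C)(=O)=O)Cl`

We begin with a benzene ring carrying a methylsulfonyl group and a chlorine, joined through an amide to a central benzene ring. From C2 of that central ring, next to the chlorine on C3, a second amide leads through N8 and C4 to C7 of a pyridine ring, which has its own chlorine and N1 beside C7.

`C(=O)(Nc1c[c:2]([NH:8][C:4]([c:7]2ccc(Cl)c[n:1]2)=[O:6])[c:3](Cl)cc1)c1c(cc(cc1)S(C)(=O)=O)Cl`

The moving part is C4-N8. What happens here is a rotation around the bond from carbon to nitrogen of an N-aryl amide. Besides C4, N8 carries H8 and C2. A neural network potential named OrbMol v2 yielded both energies and geometries. A forecast went up first, from the drawing alone.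

The forecaster read the start as the less favoured arrangement of a secondary amide, with the ring bearing C2 crowding the pyridine ring and the chlorine on C3 twisting that ring out of conjugation. The end looked like the usual arrangement, with H8 held between N1 and that chlorine and a weak contact from O6 to the aromatic hydrogen next to C2. With nothing around the molecule these contacts seemed to count fully, and the forecaster placed the end well below the start. The saddle had to break the overlap of the nitrogen lone pair with the carbonyl, which the forecaster thought the electron-poor pyridyl carbonyl strengthened and the aryl group slightly weakened. The climb therefore looked steep from the stable side and cheaper from this raised start. At the saddle the forecaster pictured N8 pyramidalising and the axis stretching almost to a single bond.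

Now we turn to the calculation. The potential mimics ωB97M-V/def2-TZVPD. We read the geometry first. The side of O6 is held by H8 before the turn and by C2 after the turn. At the saddle point both groups on N8 lean toward O6, one on each face of the carbonyl plane. The torsion O6-C4-N8-H8 is about 0° before the turn, 56° at the saddle point and about 180° after the turn. The torsion O6-C4-N8-C2 reads -73° at the transition state, against about -165° before the turn and about 0° after the turn. C4-N8 is 1.37 Å before the turn, 1.44 Å at the saddle point and 1.36 Å after the turn. C4-O6 runs from 1.21 Å before the turn to 1.20 Å in the transition structure and to 1.22 Å after the turn. C4-C7 runs from 1.50 Å through 1.50 Å in the transition state to 1.51 Å. The angle sum at N8 goes from 358° before the turn to about 340° in the transition state and to 360° after the turn. C2-N8 turns as well on the way. At the transition state the departure from flat about C2-N8 comes to about 40°; it is about 55° before the turn and about 0° after the turn. At the saddle point the contact H8···N1 stands at 3.4 Å; it is 3.8 Å before the turn and 2.1 Å after the turn.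

Barriers count from the starting form, in gas-phase electronic energy, unless said otherwise. The path climbs to a saddle point 15.3 kcal/mol above the start in electronic energy. The path began from a single starting conformer. We also log 15.2 kcal/mol as the free energy of activation at 298 K (Grimme's treatment of low modes). Just one of the two paths over the top was followed. The forecast of 13.0 kcal/mol for the barrier in electronic energy proved 2.3 kcal/mol too low. The end lies 9.6 kcal/mol below the start in electronic energy, and that leaves 24.9 kcal/mol in electronic energy for the reverse step. In free energy at 298 K, the end minus the start is -9.0 kcal/mol. For end minus start in electronic energy the guess came to -7.5 kcal/mol, 2.1 kcal/mol too high. The forecast of 1.44 Å for the axis at the saddle point met the computed value.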